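`CCC(CC)[S@@H+:1][SiH2-:8]`

Same in both reactions: a sulfur, S1, that carries H1 and a positive formal charge, bound to a silicon, Si8, that carries two hydrogens and a negative formal charge. S1 also holds a carbon with one hydrogen and two identical groups on it. The ethyl member is `CCC(CC)[S@@H+:1][SiH2-:8]>>CCC(CC)[S:1][SiH3:8]`, and the 2-chlorophenyl member is `Clc1ccccc1C(c1ccccc1Cl)[S@H+:1][SiH2-:8]>>Clc1ccccc1C(c1ccccc1Cl)[S:1][SiH3:8]`. Reading the drawings: H1 moves from sulfur to silicon, Si8-H1 forms, S1-H1 breaks, and both formal charges are gone in the product, where Si8 carries three hydrogens and its bond to S1.

What changes is only the pair of groups on that carbon: two ethyl groups in one member, two 2-chlorophenyl groups in the other. The groups sit on the carbon bonded to S1, the atom where a bond breaks; that carbon is next to a reacting atom, and neither group is attached to Si8 or H1.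

Questions to keep open: does swapping the groups touch the barrier at all, where does H1 stand between S1 and Si8 at each transition state, and where does each step end?

Barriers now. What follows is electronic energy at ωB97M-V/def2-TZVP on geometries from B3LYP-D3(BJ)/def2-SVP in the gas phase, with each barrier counted from the reactant at its lowest located minimum, wherever nothing else is named. In the calculation, from the ethyl member to the 2-chlorophenyl member the barrier in electronic energy above the reactant at its lowest located minimum at ωB97M-V/def2-TZVP//B3LYP-D3(BJ)/def2-SVP in the gas phase goes down by 2.3 kcal/mol, from 20.0 kcal/mol to 17.7 kcal/mol.

On to the transition states. The changed carbon is bonded to S1. Start there: how long is S1-H1 at each saddle point, and how far have the reacting bonds come? Bond orders are Wiberg bond orders in the IAO basis, at B3LYP-D3(BJ)/def2-SVP. The two members are about the same in the S1-H1 distance, the mean share of their change in bond order that the two forming and breaking bonds have made and the synchronicity, all at the transition state.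

What about Si8-H1, across from S1? The optimised structures have Si8-H1 measuring 1.65 Å at the transition state of the ethyl member and Si8-H1 measuring 1.68 Å at the transition state of the 2-chlorophenyl member.

Which bond has come further within each member? At the transition state of the ethyl member, Si8-H1 and S1-H1 are about equally far along, and at the transition state of the 2-chlorophenyl member, Si8-H1 and S1-H1 are about equally far along.

Where does the saddle point stand along the path? The transition state is central in both members.

Now the far end of each step. On the product side, the reaction energy in electronic energy between the reactant and the product, each at its lowest located minimum at ωB97M-V/def2-TZVP//B3LYP-D3(BJ)/def2-SVP in the gas phase for the ethyl member, -43.5 kcal/mol, is higher than that for the 2-chlorophenyl member, -45.9 kcal/mol.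

One more look at the two barriers: the barrier in electronic energy above the reactant at its lowest located minimum at B3LYP-D3(BJ)/def2-SVP in the gas phase for the ethyl member, 16.3 kcal/mol, is higher than that for the 2-chlorophenyl member, 14.5 kcal/mol.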